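On the reactant side of `C[N+:2]([C-:9](c1ccc([N+](=O)[O-])cc1)[CH:7]=[CH2:8])=[CH2:6]>>C[N:2]1[C:9](c2ccc([N+](=O)[O-])cc2)=[CH:7][CH2:8][CH2:6]1`, one carbon, C9, carries a para-nitrophenyl group and a vinyl group, and it stands next to N2, which carries a methyl group and a methylene group.

The step drawn here, read from left to right, is a 1,5-electrocyclisation of a C-vinyl azomethine ylide.

Where do the formal charges stand in the reactant? N2 carries the formal positive charge and is joined to C6 by a double bond. C9 carries the formal negative charge and is joined by single bonds to N2 and to C7.

Which atoms make up the reacting chain? Five atoms run in a line: C6, N2, C9, C7, C8. C6 is a methylene end with two hydrogens. The vinyl group consists of C7, with one hydrogen, and C8, a second methylene end, joined to C7 by a double bond. The methyl group on N2 and the para-nitrophenyl group on C9 stand off the chain, and none of their bonds is among those that change.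

Which bonds change? One bond forms: C6-C8 joins the two methylene ends of the chain. C7-C8 drops to a single bond. C9-C7 rises to a double bond. N2-C6 drops to a single bond. No bond breaks.

What is new in the product? The new C6-C8 bond closes a five-membered ring that holds N2, C9, C7, C8 and C6. N2 is neutral, with three single bonds, and the ring's one double bond lies between C9, which bears the para-nitrophenyl group, and C7. The formal charges are gone.

The geometries come from B3LYP-D3(BJ)/def2-SVP; the barriers, electronic energies in the gas phase, count from the reactant at its lowest located minimum. The barrier of this step: 11.5 kcal/mol at B3LYP-D3(BJ)/def2-SVP; 12.0 kcal/mol at B3LYP-D3(BJ)/def2-TZVP; the move, +0.5 kcal/mol. Its class, 93 steps computed alike, has a median of +0.5 kcal/mol for that change, with eight of ten from +0.3 kcal/mol to +1.0 kcal/mol: this step lies inside that span. The class's median move, +0.5 kcal/mol, is small: what counts on a next step of this class computed alike is the allowance: the barrier at B3LYP-D3(BJ)/def2-SVP with the median added came within 0.5 kcal/mol of the barrier at B3LYP-D3(BJ)/def2-TZVP in eight of ten or more of these steps. For this step the sum is 12.0 kcal/mol and the barrier at B3LYP-D3(BJ)/def2-TZVP 12.0 kcal/mol: 0.0 kcal/mol apart, within the allowance; taken as it is, the barrier at B3LYP-D3(BJ)/def2-SVP misses that at B3LYP-D3(BJ)/def2-TZVP by 0.5 kcal/mol; this step is one of the 93 steps counted.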